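In `Br/[CH:3]=[CH:4]/[CH:5]=[CH2:9].CO/[CH:8]=[CH:6]/C#N>>CO[C@H:8]1[C@H:3](Br)[CH:4]=[CH:5][CH2:9][C@@H:6]1C#N`, two new bonds have to be made: C9-C6 forms and C3-C8 forms. No bond breaks outright, and the change elsewhere lies in the double bonds: C4-C3 drops to a single bond, C9-C5 drops to a single bond, C6-C8 drops to a single bond, and C5-C4 rises to a double bond. The four-carbon partner is a bromobutadiene with C3 and C9 as the ends of its chain: C3 carries the bromine atom and one hydrogen, C9 is a methylene end with two hydrogens, and C4 and C5 are the inner carbons, each with one hydrogen. The two-carbon partner is a methoxy-substituted acrylonitrile, an alkene in which C8 carries the methoxy group and C6 carries the cyano group, each beside one hydrogen, and the two groups stand on opposite sides of the double bond as drawn. The product is a cyclohexene, with a new ring of six carbon atoms. In it, C3, C8 and C6 are neighbouring stereocentres bearing the bromine atom, the methoxy group and the cyano group, and C9 is a ring methylene. The numbers of 32 reactions of our own computing, each, as drawn, a Diels-Alder reaction, stand together on a card (a summary in numbers, counted over reactions of one class) of this reaction's class; without exception they pair a 1-substituted open-chain diene with an (E)-1,2-disubstituted alkene; for each the path counted is the one that puts the dienophile's carbonyl or cyano group on its double bond endo (under the diene, towards its two inner carbons) and places the carbon that bears it 1,3 to the diene's substituted carbon on the new ring; in all they have 10 to 11 non-hydrogen atoms. The level is ωB97M-V/def2-TZVP//B3LYP-D3(BJ)/def2-SVP in the gas phase, the energies are electronic, and a barrier counts from the separated molecules. The card's barriers: median 20.3 kcal/mol; eight in ten from 17.5 kcal/mol to 25.9 kcal/mol. As an estimate for a member left out, the median of the others has a mean absolute error of 2.9 kcal/mol; for 34% of the members it lies within two kcal/mol. Estimated from the other members alone, this reaction's barrier is 20.3 kcal/mol. 24.4 kcal/mol is the barrier from this reaction's own calculation. This reaction's barrier falls inside the span of eight of ten of the card's barriers. The estimate is 4.1 kcal/mol too low; this miss is larger than the card's mean error, 2.9 kcal/mol. For the two forming bonds the card keeps two counts: one of the shorter and one of the longer in each reaction; at the saddle point, the shorter forming bond (C9-C6 here): between 2.13 Å and 2.23 Å in eight of ten of the card's reactions, 2.16 Å by the card's estimate, 2.15 Å in the calculation; the longer forming bond (C3-C8 here): between 2.24 Å and 2.38 Å in eight of ten of the card's reactions, 2.29 Å by the card's estimate, 2.31 Å in the calculation.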